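Two groups stand at the reacting ends of this step, a cyclobutane ring at the carbon of the carbonyl oxide and an ortho-fluorobenzyl group at the sulfur of the thiol: `C1C[C:4](=[O+:9][O-:3])C1.Fc1ccccc1C[SH:5]>>Fc1ccccc1C[S:5][C:4]1([O:9][OH:3])CCC1`. As drawn, from left to right, this step is an addition of the S-H bond of a single thiol molecule across a carbonyl oxide, computed in the gas phase. The carbonyl oxide, `C1C[C:4](=[O+:9][O-:3])C1`, presents a chain of one carbon and two oxygens: C4 is a member of the ring and carries a double bond to O9, O9 bears the formal positive charge, and the terminal atom O3 bears the formal negative charge. The thiol, `Fc1ccccc1C[SH:5]`, is an uncharged molecule in which S5 is attached through a methylene group to a benzene ring, and the fluorine of that ring stands on the carbon adjacent to the one bearing the methylene. Two bonds form in the drawing and one breaks. The bond that breaks is S5-H5, and H5 is found on the terminal oxygen of the product, where O3-H5 forms. The sulfur is bonded to the ring carbon through the new bond C4-S5. C4-O9 drops to a single bond, and the formal charges on O9 and O3 are gone. The product, `Fc1ccccc1C[S:5][C:4]1([O:9][OH:3])CCC1`, is one uncharged molecule, a hydroperoxide and a thioether at one ring carbon: C4 has four single bonds, where it had two single bonds and one double bond on the left. The class is one in which two molecules become one; each reaction energy is the difference between the separate, relaxed molecules of the two sides: what the product side has, less what the reactant side has; energies, geometries and harmonic frequencies alike come from B3LYP-D3(BJ)/def2-SVP, gas phase; each species counts as an ideal gas at 1 atm, 298.15 K; what is called the entropy term is minus the temperature times the change of entropy: plus where entropy is lost, minus where it is gained. The electronic reaction energy of this step, -50.8 kcal/mol, becomes -34.0 kcal/mol in free energy: the correction amounts to +16.8 kcal/mol. +12.9 kcal/mol is the entropy term by itself: two freely moving molecules have become one, which trades translation and rotation for vibration; beside the entropy term stands +3.9 kcal/mol of zero-point energy and thermal enthalpy. Class aside, over 30,148 computed steps in which two molecules become one, none larger than 28 non-hydrogen atoms, the corrections have +18.1 kcal/mol as their median, and four in five of them lie from +16.0 kcal/mol to +19.8 kcal/mol; so the rule by the count of molecules reads, for a step of no known class: its electronic reaction energy plus 18.1 kcal/mol, with 2.1 kcal/mol as the margin. The margin is too narrow for some kinds of joining, though, whose correction is only about 15 kcal/mol. In this one class 92 steps are counted: median correction +17.8 kcal/mol, four fifths of them between +17.0 kcal/mol and +19.1 kcal/mol; this step lies under that range. The class's own rule puts the reaction energy in free energy of a further step of the class at its electronic reaction energy plus 17.8 kcal/mol, margin 1.3 kcal/mol, that range's farthest reach from its median, which covers at least four in five of the counted steps; neither margin says how accurate a reaction energy is at this level: each measures the spread of the correction. The rule by the count of molecules, worked on this step, gives -32.7 kcal/mol where the calculation has -34.0 kcal/mol: 1.3 kcal/mol apart, inside that rule's margin of 2.1 kcal/mol. The class's rule yields -50.8 kcal/mol plus 17.8 kcal/mol, that is -33.0 kcal/mol, and leaves 1.0 kcal/mol to the computed -34.0 kcal/mol: inside the class's margin of 1.3 kcal/mol; on this step the class's rule is the closer of the two; a step beyond the end of the class's range that lies nearer the median can still lie inside the class's margin, which is that range's longer side.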